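`CC(C)(c1ccc(Cl)cc1)[C:1]#[CH:6].Cl[B:5](Cl)[Cl:7]>>CC(C)(c1ccc(Cl)cc1)/[C:1](=[CH:6]/[Cl:7])[B:5](Cl)Cl`

`CC(C)(c1ccc([N+](=O)[O-])cc1)[C:1]#[CH:6].Cl[B:5](Cl)[Cl:7]>>CC(C)(c1ccc([N+](=O)[O-])cc1)/[C:1](=[CH:6]/[Cl:7])[B:5](Cl)Cl`

The two reactions drawn here belong to one class: read from left to right, each is a haloboration of an alkyne, boron and the halogen adding to one side over four centres.

Single change between the two: the 4-chlorophenyl member has a chlorine atom on the benzene ring where the 4-nitrophenyl member has a nitro group, and every other atom is drawn alike. Each alkyne is a terminal one, built from C1 and C6: C6 carries the hydrogen, and C1 is attached to a quaternary carbon. That carbon holds two methyl groups and the benzene ring. The changed group stands on the ring, para to the quaternary carbon. It sits further off: on no atom that gains or loses a bond, and on no neighbour of one. Between it and C1 lie the ring and the quaternary carbon.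

The partner in both members is boron trichloride, with B5 at the centre and three chlorines on it, one of them Cl7. Bond changes, the same for both members: C1-B5 forms, C6-Cl7 forms, B5-Cl7 breaks. C1-C6, drawn as a triple bond in the alkyne, is drawn as a double bond in the product. Each product is an alkenyl dichloroborane: C1 holds the quaternary carbon and B5, which keeps its two other chlorines, and C6 holds Cl7 and its hydrogen. The chlorine or nitro group stays on the ring in the product. Across C1-C6 the drawn product has B5 and Cl7 cis.

One set of geometries, from B3LYP-D3(BJ)/def2-SVP, serves both kinds of energy, and the harmonic frequencies come from there too; a gap is called only where it is larger than 1.0 kcal/mol; either member's barrier starts from the separated molecules; the numbers compared are barriers at B3LYP-D3(BJ)/def2-SVP in the gas phase; zero-point-corrected means that the zero-point energy of the harmonic vibrations is added to the electronic energy.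

In electronic energy one finds a barrier of 12.4 kcal/mol for the 4-chlorophenyl member and of 14.8 kcal/mol for the 4-nitrophenyl member; between the two lies a gap of 2.4 kcal/mol, the 4-chlorophenyl member being the lower.

The barriers in the zero-point-corrected energy are 13.1 kcal/mol for the 4-chlorophenyl member and 15.4 kcal/mol for the 4-nitrophenyl member; between the two lies a gap of 2.3 kcal/mol, the 4-chlorophenyl member being the lower.

From electronic energy to the zero-point-corrected energy the 4-chlorophenyl member's barrier moves by +0.7 kcal/mol and the 4-nitrophenyl member's by +0.6 kcal/mol; the 4-nitrophenyl member's barrier less the 4-chlorophenyl member's makes a gap of +2.4 kcal/mol before the change and of +2.3 kcal/mol after, a move of 0.1 kcal/mol.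

Among 52 counted pairs that 61 reactions of the class form, the sizes of the moves have these medians: 0.5 kcal/mol for a barrier, 0.1 kcal/mol for a gap; for eight of ten gaps the move is 0.3 kcal/mol or less; where the gap is called in electronic energy, in 36 pairs, the order holds in the zero-point-corrected energy in 34, turns in none and is too close to call in 2; this pair is one of those counted.

When a further pair of the class is taken up, the estimate of the gap in the zero-point-corrected energy is the gap in electronic energy, to within 0.3 kcal/mol in eight cases of ten; a barrier by itself moves by 0.5 kcal/mol in the median, at least twice as far as a gap (0.1 kcal/mol); these numbers leave aside how near the harmonic treatment comes to the truth.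

For this pair the gap's move is 0.1 kcal/mol: within the 0.3 kcal/mol that covers eight cases of ten; the pair's order holds: the 4-chlorophenyl member has the lower barrier in electronic energy and in the zero-point-corrected energy.

How often such an estimate holds was counted on some computed cases of the class; for further cases it may hold less often.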